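Reading `CC(=O)OC[C@@H:8]1[O:9][C:4](=O)[C:1]1(C)C>>CC(=O)OC[CH:8]=[O:9].C[C:1](C)=[C:4]=O` from left to right, two bonds have to break, C1-C8 and O9-C4, and two others, C1-C4 and C8-O9, each rise to a double bond. As drawn, from left to right, this step is a [2+2] cycloreversion of a beta-lactone to a ketene and a carbonyl compound. The left side is one molecule, a four-membered ring made of C1, C4, O9 and C8. C4 is the carbonyl carbon of the lactone: it carries its doubly bonded oxygen and is joined to the ring oxygen O9 and to C1. C1 carries two methyl groups. C8 carries one hydrogen and a methylene group, and it is the one stereocentre drawn. That methylene group is joined to the single-bonded oxygen of an acetate ester, which stands outside the ring. The right side has two separate molecules. One is dimethylketene, a chain of C1 and C4 ending in the oxygen on C4, with both methyl groups on C1. The other is acetoxyacetaldehyde, whose carbonyl oxygen is O9 and whose carbonyl carbon C8 bears a hydrogen and the methylene group with the acetate ester. The comparison is of electronic energies in the gas phase; the geometries come from B3LYP-D3(BJ)/def2-SVP and stay the same at both levels; each reaction energy is taken between the separate, relaxed molecules of the two sides. This step's reaction energy reads 29.1 kcal/mol at B3LYP/def2-SVP and 36.0 kcal/mol at B3LYP-D3(BJ)/def2-SVP: a shift of +6.9 kcal/mol. Among the 167 steps counted for this class, the shift has a median of +5.4 kcal/mol, eight of ten from +3.8 kcal/mol to +6.6 kcal/mol; among those counted, this step lies over that span. With a further step of this class in hand, its reaction energy at B3LYP/def2-SVP plus 5.4 kcal/mol stands for the one at B3LYP-D3(BJ)/def2-SVP, allowing 1.6 kcal/mol, that span's farthest reach from its median; the margin is on the shift between the two levels alone, not on how accurate either level is. Applied to this step, the rule turns 29.1 kcal/mol into 34.5 kcal/mol (plus 5.4 kcal/mol), where B3LYP-D3(BJ)/def2-SVP gives 36.0 kcal/mol; the difference, 1.5 kcal/mol, is inside the margin; a step beyond the span's end nearer the median can still lie inside the margin, which is the span's longer side.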